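`CCC(=O)C(C)(C)[c:2]1[n:4][s:3][c:1](=O)[o:5]1>>CCC(=O)C(C)(C)[C:2]#[N+:4][S-:3].O=[C:1]=[O:5]`

`COC(OC)C(C)(C)[c:2]1[n:4][s:3][c:1](=O)[o:5]1>>COC(OC)C(C)(C)[C:2]#[N+:4][S-:3].O=[C:1]=[O:5]`

One class holds both reactions shown: taken from left to right as drawn, either one is a loss of carbon dioxide from a 1,3,4-oxathiazol-2-one to a nitrile sulfide.

Both the propanoyl member and the dimethoxymethyl member start from the same five-membered ring and break it in the same place. On the left-hand side stands one molecule: the ring, with a carbonyl oxygen on C1 and a side chain on C2. On the right-hand side stand two molecules: carbon dioxide, made up of C1, O5 and that carbonyl oxygen, and an open chain that ends in C2, N4 and S3. Two ring bonds are gone: C2-O5 and S3-C1. The right-hand side has no bond between atoms that were unbonded on the left. C2-N4 is drawn there as a triple bond, with a positive charge on N4 and a negative charge on S3, and C1-O5 is a double bond. One group differs between the members: a propanoyl group in the one, a dimethoxymethyl group in the other. On each side of both reactions, it is attached to the carbon that carries two methyl groups and is bonded to C2. The changed group therefore stands one carbon away from C2, on no atom whose bonds change.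

Structures are not part of the comparison: reactants and products are those optimised at B3LYP-D3(BJ)/def2-SVP for both levels; one definition serves both members: right-hand side less left-hand side, taken between the separate, relaxed molecules of the two sides; what is compared throughout is the electronic reaction energy in the gas phase; two reaction energies within 1.0 kcal/mol of each other are too close to call; otherwise the more negative one is named as the lower.

At B3LYP-D3(BJ)/def2-SVP the propanoyl member shows a reaction energy of 16.4 kcal/mol, the dimethoxymethyl member one of 15.2 kcal/mol; the difference comes to 1.2 kcal/mol, and the lower value belongs to the dimethoxymethyl member.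

The reaction energies at B3LYP-D3(BJ)/def2-TZVP are 12.5 kcal/mol (the propanoyl member) and 11.8 kcal/mol (the dimethoxymethyl member); neither is named as the lower, since 0.7 kcal/mol is too close to call.

The dimethoxymethyl member's reaction energy less the propanoyl member's equals the energy of an exchange on paper, in which the dimethoxymethyl member's reaction runs forwards and the propanoyl member's backwards.

As the level changes, the propanoyl member's reaction energy shifts by -3.9 kcal/mol, the dimethoxymethyl member's by -3.4 kcal/mol: the difference goes from -1.2 kcal/mol to -0.7 kcal/mol, a change of 0.5 kcal/mol.

The count for this class covers 189 pairs built from 157 reactions: signs aside, the median is 3.0 kcal/mol for a reaction energy's shift and 0.1 kcal/mol for a difference's change, and 0.2 kcal/mol bounds the change in eight pairs out of ten; a lower member can be named at B3LYP-D3(BJ)/def2-SVP in 50 pairs: at B3LYP-D3(BJ)/def2-TZVP the same member is lower in 42, the other in none, and the call is too close in 8; that count includes this pair.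

On a further pair from this class, the difference at B3LYP-D3(BJ)/def2-TZVP can be put equal to the one at B3LYP-D3(BJ)/def2-SVP, a rule that is off by 0.2 kcal/mol or less eight times out of ten; of the 50 ranked pairs the ranking survives in 42; one reaction energy alone shifts by 3.0 kcal/mol in the median, at least double the 0.1 kcal/mol of a difference; the counts compare one setting with the other and give no verdict on either level.

In this pair the difference changes by 0.5 kcal/mol, outside the rule's 0.2 kcal/mol; at B3LYP-D3(BJ)/def2-SVP the lower reaction energy belongs to the dimethoxymethyl member; at B3LYP-D3(BJ)/def2-TZVP the call is too close.

How often such an estimate holds was counted on some computed cases of the class; for further cases it may hold less often.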